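`C[C:3](C)=[N+:7](Cc1ccccc1)[BH3-:8]>>C[CH:3](C)[N:7](Cc1ccccc1)[BH2:8]`

`C[C:3](C)=[N+:7](c1ccccc1)[BH3-:8]>>C[CH:3](C)[N:7](c1ccccc1)[BH2:8]`

Read from left to right, both reactions drawn here are of one class: each is a hydride shift from boron to carbon in the Lewis adduct of a borane and an imine.

What stays the same in the benzyl member and the phenyl member is the reacting core. C3 carries two methyl groups and is double-bonded to N7, which bears a formal plus charge. N7 is also bonded to B8, which bears a formal minus charge and holds three hydrogens, H8 among them. The same change happens in both: H8-C3 forms, B8-H8 breaks, and C3-N7 drops to a single bond. The one group that differs stands on N7. In the benzyl member it is a benzyl group, a methylene carbon that links N7 to a benzene ring. In the phenyl member it is a phenyl group, with a ring carbon bonded straight to N7. N7 is the atom between C3 and B8, the two atoms that trade H8. Each group therefore stands on an atom next to both of them, and that atom is one end of the carbon-nitrogen bond that changes as drawn. Each product is neutral, with no formal charges left. Its N7 carries three groups: an isopropyl group built on C3, which now holds the former H8; B8 with its two remaining hydrogens; and the benzyl or the phenyl group of that member.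

Each structure is optimised at B3LYP-D3(BJ)/def2-SVP, and the harmonic frequencies are computed on it at the same level; the barriers are told at B3LYP-D3(BJ)/def2-SVP, in the gas phase, all of them; no lower barrier is named where the two lie within 1.0 kcal/mol; both members' barriers are counted from the reactant at its lowest located minimum; the free energies are for 298.15 K, each molecule taken as an ideal gas at 1 atm.

The barriers in electronic energy are 27.2 kcal/mol for the benzyl member and 25.9 kcal/mol for the phenyl member: the two lie 1.3 kcal/mol apart, and the phenyl member has the lower barrier.

The benzyl member comes to a barrier of 26.9 kcal/mol in free energy, the phenyl member to one of 26.9 kcal/mol, alike to the tenth and so too close to call.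

From electronic energy to free energy the benzyl member's barrier moves by -0.3 kcal/mol and the phenyl member's by +1.0 kcal/mol; taken as the phenyl member's barrier less the benzyl member's, the gap is -1.3 kcal/mol in electronic energy and 0.0 kcal/mol in free energy, a move of 1.3 kcal/mol.

Across 115 counted pairs of 80 reactions in this class, a gap moves by 0.6 kcal/mol in the median where a barrier moves by 0.7 kcal/mol (sizes alone), and by 1.3 kcal/mol or less in eight pairs of ten; counted over the 75 pairs whose gap is called in electronic energy: the same order in free energy in 66, the other order in none, too close to call in 9; this pair is one of those counted.

For a further pair of this class, what the gap is in electronic energy serves as the estimate in free energy, and 1.3 kcal/mol is what eight of ten keep within; the barriers themselves move somewhat further: 0.7 kcal/mol in the median against 0.6 kcal/mol, less than twice as far; the 1.3 kcal/mol comes from the spread of the gaps' moves and holds nothing of the error of the harmonic treatment.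

With 1.3 kcal/mol, the move of this pair's gap lies within the 1.3 kcal/mol that eight of ten keep; the order of the two is called in electronic energy and too close to call in free energy.

How often such an estimate holds was counted on some computed cases of the class; for further cases it may hold less often.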